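`COC(=O)[C:1]1=[C:9](N(C)C(C)=O)[C@@H:8]2O[C@H:6]1[CH:5]=[CH:4]2`

A methyl ester group sits on C1 and an acetamide group, attached through its methylated nitrogen, sits on C9 in the reaction `COC(=O)[C:1]1=[C:9](N(C)C(C)=O)[C@@H:8]2O[C@H:6]1[CH:5]=[CH:4]2>>COC(=O)[C:1]#[C:9]N(C)C(C)=O.o1[cH:8][cH:4][cH:5][cH:6]1`. The step drawn here, read from left to right, is a retro-Diels-Alder loss of an alkyne from a 7-oxanorbornadiene to a furan.

The reactant `COC(=O)[C:1]1=[C:9](N(C)C(C)=O)[C@H:8]2[CH:4]=[CH:5][C@@H:6]1O2` is bicyclic: a six-membered carbon ring is spanned by a single oxygen bridge, and the ring holds two carbon-carbon double bonds. C1 and C9 are the carbons of one double bond, which carries a substituent at each end. C4 and C5 are the carbons of the other double bond, and each bears one hydrogen. C6 and C8 are the bridgehead carbons, each bearing one hydrogen and the bridging oxygen.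

Two bonds break. C8-C9 joins one bridgehead to the carbon with the acetamide group, and C6-C1 joins the other bridgehead to the carbon with the ester group. Every bond on the product side joins atoms that are already bonded in the reactant.

The product side holds two molecules. One is the open-chain alkyne `COC(=O)[C:1]#[C:9]N(C)C(C)=O`, in which C1-C9 rises to a triple bond, with the ester group and the acetamide group at its two ends. The other is furan `[cH:5]1[cH:4][cH:8]o[cH:6]1`, a five-membered ring of four carbons and one oxygen. Its ring carbons are C8, C4, C5 and C6, and each bears one hydrogen. C8-C4 rises to a double bond, C5-C6 rises to a double bond, and C4-C5 drops to a single bond.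

A single level serves throughout, B3LYP-D3(BJ)/def2-SVP in the gas phase, for geometries and harmonic frequencies too; throughout this class one molecule becomes two; a reaction energy here is the product side's energy less the reactant side's, taken between the separate, relaxed molecules of the two sides. This step has an electronic reaction energy of 19.7 kcal/mol; with zero-point energy it stands at 16.1 kcal/mol: a correction of -3.6 kcal/mol. Splitting one molecule into two turns some vibrations into free motion; each vibration holds zero-point energy even at absolute zero, and the product side carries less of that energy. Whatever the class, over 8,144 computed steps in which one molecule becomes two, the largest with 24 non-hydrogen atoms, the correction has a median of -3.8 kcal/mol, and four in five lie between -5.0 kcal/mol and -2.4 kcal/mol; where no class is known, take 3.8 kcal/mol off the electronic reaction energy and keep a margin of 1.4 kcal/mol. In this class by itself 242 steps are counted: a median correction of -3.8 kcal/mol, with four in five from -4.4 kcal/mol to -3.0 kcal/mol; this step lies inside that range. The class's rule gives a further step's reaction energy with zero-point energy as its electronic reaction energy less 3.8 kcal/mol, give or take 0.8 kcal/mol (how far that range reaches from its median); a margin here is on the correction alone, not on the reaction energy's own accuracy. For this step the count of molecules alone leads to 15.9 kcal/mol, the calculation to 16.1 kcal/mol: a gap of 0.2 kcal/mol, inside the count's margin of 1.4 kcal/mol. By the class's rule the estimate is 19.7 kcal/mol less 3.8 kcal/mol, or 15.9 kcal/mol: a gap of 0.2 kcal/mol to the computed 16.1 kcal/mol, inside that rule's margin of 0.8 kcal/mol; of the two rules neither lands nearer.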